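The acetoxy member: `CC(=O)O[C@H:5]1[CH2:6][C:4](C(F)(F)F)=[N:8]1>>CC(=O)O/[CH:5]=[N:8]/[C:4](C(F)(F)F)=[CH2:6]`. The propanoyl member: `CCC(=O)[C@H:5]1[CH2:6][C:4](C(F)(F)F)=[N:8]1>>CCC(=O)/[CH:5]=[N:8]/[C:4](C(F)(F)F)=[CH2:6]`. The two reactions shown share their class: either one, taken from left to right as drawn, is a four-electron ring opening of a 1-azetine.

The one change between the two members is the group on C5: an acetoxy group in the acetoxy member, a propanoyl group in the propanoyl member. In the acetoxy member an oxygen links C5 to the carbonyl carbon of the group; in the propanoyl member the carbonyl carbon of the group is bonded to C5 directly. On the left-hand side of each reaction stands a four-membered ring of three carbons and one nitrogen, with a trifluoromethyl group on one of the carbons. Its ring atoms are C5, C6, C4 and N8 in sequence, with the double bond between C4 and N8, and C5 is a stereocentre. On the right-hand side stands an open chain, C6, C4, N8, C5, with C6 as a methylene end. For both members, C6-C5 breaks, and the ring with it. C6-C4 rises to a double bond. N8-C5 rises to a double bond. C4-N8 drops to a single bond. The group stands on C5 on both sides, an atom whose bonds change: a ring carbon bonded to C6 on the left, the carbon end of the double bond to N8 on the right.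

The structures of reactants and products were optimised once, at B3LYP-D3(BJ)/def2-SVP, and their harmonic frequencies come from that level too; two reaction energies within 1.0 kcal/mol of each other are too close to call; otherwise the more negative one is named as the lower; right-hand side less left-hand side, taken between the reactant and the product, each at its lowest located minimum: that is either member's reaction energy; only the kind of energy changes; level and medium stay B3LYP-D3(BJ)/def2-SVP and the gas phase; the conditions behind a free energy are an ideal gas at 1 atm for each molecule, and 298.15 K. In electronic energy the acetoxy member shows a reaction energy of -13.3 kcal/mol, the propanoyl member one of -10.0 kcal/mol, so that the acetoxy member lies 3.3 kcal/mol lower. The reaction energies in free energy are -14.2 kcal/mol (the acetoxy member) and -10.4 kcal/mol (the propanoyl member): the acetoxy member is lower in reaction energy by 3.8 kcal/mol. The propanoyl member's reaction energy less the acetoxy member's equals the energy of an exchange on paper, in which the propanoyl member's reaction runs forwards and the acetoxy member's backwards. The shifts from electronic energy to free energy are -0.9 kcal/mol (the acetoxy member) and -0.4 kcal/mol (the propanoyl member); the difference was +3.3 kcal/mol and becomes +3.8 kcal/mol: a change of 0.5 kcal/mol. In this class, where 313 pairs of 264 reactions are counted, a pair's difference changes by a median of 0.4 kcal/mol, against 1.5 kcal/mol for a reaction energy alone, both as sizes; in eight pairs out of ten the change is 1.0 kcal/mol or less; for the 232 pairs that can be ranked in electronic energy, the ranking in free energy is the same in 198, reversed in none and too close to call in 34; this pair is part of that count. Given a further pair from this class, the difference in free energy can be put equal to the one in electronic energy, a rule that is off by 1.0 kcal/mol or less eight times out of ten; the lower member stays the lower in 198 of 232 pairs that can be ranked; the 0.4 kcal/mol of a difference compares with 1.5 kcal/mol for a reaction energy on its own: at least double; the counts compare one setting with the other and give no verdict on the harmonic treatment. This pair: a change of 0.5 kcal/mol in the difference, within the 1.0 kcal/mol that covers eight pairs in ten; and the acetoxy member keeps the lower reaction energy from electronic energy to free energy.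

How often such an estimate holds was counted on some computed cases of the class; for further cases it may hold less often.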